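Which bonds change in the step `C[C:4](C)=[CH:6][CH2:2][O:1][S@:3](=O)c1ccco1>>C[C:4](C)([CH:6]=[CH2:2])[S@@:3](=O)(c1ccco1)=[O:1]`, and what does the calculation give for its barrier? The bond C4-S3 has to be made and the bond C2-O1 has to be broken. As drawn, from left to right, this step is a [2,3] rearrangement of an allyl sulfinate to an allyl sulfone. In the reactant, sulfur S3 carries a furan ring through a ring carbon, one terminal oxygen and the bridging oxygen O1. O1 links S3 to the methylene carbon C2, which bears two hydrogens. C2 is joined to C6, a carbon with one hydrogen, and C6 is double-bonded to C4, which carries two methyl groups and no hydrogen. As C4-S3 forms and C2-O1 breaks, C6-C2 rises to a double bond, C4-C6 drops to a single bond and O1-S3 rises to a double bond. At the saddle point the reacting atoms form a ring of five atoms: C4, C6, C2, O1 and S3. In the product, S3 is a sulfone sulfur bearing two terminal oxygens, the furan ring and C4, while C4 bears two methyl groups, S3 and a vinyl group made of C6 and C2. The geometries come from B3LYP-D3(BJ)/def2-SVP; the barriers, electronic energies in the gas phase, count from the reactant at its lowest located minimum. Between B3LYP-D3(BJ)/def2-SVP and B3LYP-D3(BJ)/def2-TZVP this step's barrier moves by -6.5 kcal/mol: from 35.4 kcal/mol to 28.9 kcal/mol. The class's own record, 38 steps computed alike: a median move of -7.2 kcal/mol, eight of ten from -7.8 kcal/mol to -6.3 kcal/mol: this step lies inside that span. For a next step computed alike expect the barrier at B3LYP-D3(BJ)/def2-TZVP within 0.9 kcal/mol of its barrier at B3LYP-D3(BJ)/def2-SVP plus the class's median: eight of ten or more of the counted steps lay inside. 6.5 kcal/mol is this step's miss with nothing added, 0.7 kcal/mol its miss with the median added (35.4 kcal/mol gives 28.2 kcal/mol, against 28.9 kcal/mol at B3LYP-D3(BJ)/def2-TZVP); the second is within the allowance. This step does not belong to the 38 steps counted.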